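Notes to self: the ring to hold in mind is the one of five reacting atoms at the saddle point of `COC(=O)[C:9](C)=[N+:3]=[N-:8].C/[N:7]=[CH:1]/CC(F)F>>COC(=O)[C@:9]1(C)[N:3]=[N:8][N:7](C)[C@H:1]1CC(F)F`. Going round it: C9, N3, N8, N7, C1, and back to C9.

As drawn, from left to right, this step is a 1,3-dipolar cycloaddition of a diazo compound to an imine.

Reading the drawing: C9 is the carbon end of the diazo unit and carries a methyl group and the ester group, and N8 is the terminal nitrogen. On the imine, N7 carries a methyl group, while C1 carries a hydrogen and the difluoroethyl chain. Two bonds form, C9-C1 and N8-N7. C9-N3 drops to a single bond, and C1-N7 drops to a single bond. In the drawn product, N3 and N8 are joined by a double bond inside the new ring. The carbonyl on C9 is s-trans at the saddle point: its oxygen is on the side of its bond to C9 away from the double bond C9-N3.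

The saddle point and the minima on both sides were optimised at B3LYP-D3(BJ)/def2-SVP. Every other level here is a single point on those geometries. So, what is open: how high is the barrier at each level, what is the reaction energy at each, and how far apart do the barriers lie?

Unless the sentence names something else, read every energy as electronic energy at B3LYP-D3(BJ)/def2-SVP in the gas phase and every barrier as measured from the separated molecules.

On its own optimised structures, the saddle point carries a 17.2 kcal/mol barrier above the separated molecules, in electronic energy at B3LYP-D3(BJ)/def2-SVP in the gas phase. A single point on those structures brings a 20.7 kcal/mol barrier above the separated molecules, in electronic energy at M06-2X/6-311+G(d,p)//B3LYP-D3(BJ)/def2-SVP in the gas phase. The next single point brings a 21.0 kcal/mol barrier above the separated molecules, in electronic energy at PBE0-D3(BJ)/def2-TZVP//B3LYP-D3(BJ)/def2-SVP in the gas phase.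

Now the product side, with the ring closed and both new bonds in place. The optimised minima give a -21.4 kcal/mol reaction energy between the separate, relaxed molecules of the two sides, in electronic energy at B3LYP-D3(BJ)/def2-SVP in the gas phase. The first single point on them yields a -22.9 kcal/mol reaction energy between the separate, relaxed molecules of the two sides, in electronic energy at M06-2X/6-311+G(d,p)//B3LYP-D3(BJ)/def2-SVP in the gas phase. The second yields a -23.0 kcal/mol reaction energy between the separate, relaxed molecules of the two sides, in electronic energy at PBE0-D3(BJ)/def2-TZVP//B3LYP-D3(BJ)/def2-SVP in the gas phase.

Back to the saddle point, for the shifts, one level at a time. Set against B3LYP-D3(BJ)/def2-SVP, M06-2X/6-311+G(d,p)//B3LYP-D3(BJ)/def2-SVP raises the barrier, counted from the separated molecules, by 3.5 kcal/mol; both barriers are in electronic energy in the gas phase. For the second single point, set against B3LYP-D3(BJ)/def2-SVP, PBE0-D3(BJ)/def2-TZVP//B3LYP-D3(BJ)/def2-SVP raises the barrier, counted from the separated molecules, by 3.8 kcal/mol; both barriers are in electronic energy in the gas phase.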